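`c1cncc(-[n:3]2[n:8][cH:2][n:6][n:4]2)c1>>c1cncc([N-:3][N+:8]#[CH:2])c1.[N:6]#[N:4]`

`CC[n:3]1[n:8][cH:2][n:6][n:4]1>>CC[N-:3][N+:8]#[CH:2].[N:6]#[N:4]`

Each of the two reactions drawn here, read from left to right, is a loss of dinitrogen from a 2-substituted tetrazole to a nitrile imine.

The single change between the two structures is the group on N3. In the 3-pyridyl member this group is a pyridine ring, bonded through a ring carbon separated from the ring nitrogen by one further carbon. In the ethyl member it is an ethyl group, bonded through its methylene carbon. The rest of the two reactants is identical. Each contains a five-membered ring of four nitrogen atoms and one carbon atom, and that carbon carries a hydrogen atom. Around the ring the atoms run N3, N8, C2, N6, N4, and N4 is bonded back to N3. In both reactions, C2-N6 and N3-N4 break, and no bond forms between atoms that were previously unconnected. The changed group stands directly on N3, a reacting atom, and stays bonded to it in the product. One product is dinitrogen, made up of N4 and N6 and drawn with a triple bond. The other is the nitrile imine, in which C2 keeps its hydrogen and is triple-bonded to N8, N8 bears a formal positive charge, and N3 bears a formal negative charge.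

The barriers are given in electronic energy, all of them at B3LYP-D3(BJ)/def2-SVP; the zero of both barriers is the reactant at its lowest located minimum; one set of geometries, from the gas phase, serves both media; which barrier is the lower is said only for gaps over 1.0 kcal/mol.

The 3-pyridyl member's barrier stands at 39.2 kcal/mol and the ethyl member's at 46.1 kcal/mol in the gas phase; the gap is 6.9 kcal/mol, and the lower barrier is the 3-pyridyl member's.

For the 3-pyridyl member the barrier in a conductor-like polarizable continuum model of acetonitrile is 40.8 kcal/mol, for the ethyl member it is 49.4 kcal/mol; between the two lies a gap of 8.6 kcal/mol, the 3-pyridyl member being the lower.

With the change of medium the 3-pyridyl member's barrier moves by +1.6 kcal/mol and the ethyl member's by +3.3 kcal/mol: the gap (the ethyl member's barrier less the 3-pyridyl member's) goes from +6.9 kcal/mol to +8.6 kcal/mol and so moves by 1.7 kcal/mol.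

Across 46 counted pairs of 46 reactions in this class, 3.0 kcal/mol is the median size of a barrier's move and 0.4 kcal/mol that of a gap's; eight of ten gaps move by 1.3 kcal/mol or less; among the 30 pairs with a called gap in the gas phase the order is the same in the conductor-like model of acetonitrile for 24, the other way round for none and too close to call for 6; this pair is among those counted.

Should a further pair of this class come up, the gap in the conductor-like model of acetonitrile is usually found within 1.3 kcal/mol of the gap in the gas phase; against a gap's 0.4 kcal/mol, a barrier's own median move is 3.0 kcal/mol: twice as much or more; what is counted is what the change of medium does to a pair's gap, not the error of the continuum model.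

Here the gap moves by 1.7 kcal/mol, which is beyond the allowance of 1.3 kcal/mol; the pair's order holds: the 3-pyridyl member has the lower barrier in the gas phase and in the conductor-like model of acetonitrile.

How often such an estimate holds was counted on some computed cases of the class; for further cases it may hold less often.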